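Looking at `C=CC[N+:1](=[CH2:5])[O-:3].C1CC([CH:6]=[CH2:2])C1>>C=CC[N:1]1[CH2:5][CH2:2][C@@H:6](C2CCC2)[O:3]1`, the forecaster thought that neither molecule would be strongly activated. The step drawn here, read from left to right, is a 1,3-dipolar cycloaddition of a nitrone to an alkene. Partner A is `C=CC[N+:1](=[CH2:5])[O-:3]`, which bears N1, O3 and C5, and partner B is `[CH2:2]=[CH:6]C1CCC1`, which bears C2 and C6.

Start with what the drawing shows. C5 is the methylene end of the nitrone, and N1 carries the allyl group. The alkene has a methylene end, C2, and an inner carbon, C6, which carries the cyclobutyl ring. Two bonds form, C5-C2 and O3-C6, and a ring of five atoms closes through N1, C5, C2, C6 and O3. C5-N1 drops to a single bond, and C2-C6 drops to a single bond. The allyl double bond and the cyclobutyl ring stay as drawn and come through into the product.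

The forecaster reasoned that the cyclobutyl ring would be only a weak donor to the alkene, and that the nitrone would be an ordinary dipole with a reactive carbon end. From that pairing it guessed a figure for the barrier, counted from the complex of the two partners. The forecaster reasoned that C5-C2 would have good orbital overlap between two open methylene carbons, and that O3-C6 would have a secondary carbon shielded by the cyclobutyl ring at one end. It expected both forming bonds to be long at the saddle point, with the carbon-oxygen distance the longer of the two. The forecaster thought the step would be exothermic but not extremely so. It concluded that the transition state should be central.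

Now to the calculation. Its saddle point has a single imaginary frequency of 388i cm-1, and the path has a single stage. This transition state is the exo one, with the reacting atoms in a ring of five. At the carbon end of the new ring, the optimised structure has C5-C2 measuring 2.16 Å at the transition state. The forecast of 2.18 Å for C5-C2 came out 0.02 Å too long, which counts as a hit. The oxygen end shows O3-C6 measuring 2.20 Å. The forecast of 2.38 Å for O3-C6 came out 0.18 Å too long. The closed ring carries C5-C2 measuring 1.54 Å at the product end of the path and O3-C6 measuring 1.45 Å. In the motion across the saddle point, C5-C2 makes up 71% of the stretching of the two forming bonds in the imaginary mode, and O3-C6 makes up 29% of the stretching of the two forming bonds in the imaginary mode.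

Next comes how far each bond has come, and a word on the yardstick: the bond orders are of Wiberg's kind, in the IAO basis and the charges are IAO charges, at B3LYP-D3(BJ)/def2-SVP. The new bonds stand at C5-C2 with a bond order of 0.40 at the transition state and O3-C6 with a bond order of 0.30. The old bonds of the two partners show C5-N1 with a bond order of 1.37, C2-C6 with a bond order of 1.54 and N1-O3 with a bond order of 1.22. C5-C2 stands at 40% of its change in bond order, and O3-C6 stands at 33% of its change in bond order. On average the two forming bonds stand at 36% of their change in bond order. The blind forecast that the transition state would be central does not hold: this is an early transition state.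

The atoms can also be followed by their charges. The nitrone carbon carries -0.28 e on C5 at the reactant end of the path and -0.19 e on C5 at the transition state. The nitrone oxygen carries -0.50 e on O3 at the reactant end of the path and -0.46 e on O3 at the transition state. Across the pair, the calculation places a net charge of -0.02 e on partner A at the transition state and a net charge of 0.02 e on partner B at the transition state.

The orbitals of the separate molecules are worth a look as well. Partner A has the HOMO of partner A at -6.1 eV at B3LYP-D3(BJ)/def2-SVP and the LUMO of partner A at -0.7 eV at B3LYP-D3(BJ)/def2-SVP. Partner B has the HOMO of partner B at -6.9 eV at B3LYP-D3(BJ)/def2-SVP and the LUMO of partner B at 0.2 eV at B3LYP-D3(BJ)/def2-SVP. The gap from the HOMO of partner A to the LUMO of partner B at B3LYP-D3(BJ)/def2-SVP, 6.3 eV, and the gap from the HOMO of partner B to the LUMO of partner A at B3LYP-D3(BJ)/def2-SVP, 6.3 eV, are about the same.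

That leaves the energy of the step. Unless something else is named, barriers are counted from the complex of the two partners and given in electronic energy, in the gas phase, at B3LYP-D3(BJ)/def2-TZVP//B3LYP-D3(BJ)/def2-SVP. The step as a whole comes with a -21.7 kcal/mol reaction energy in electronic energy between the minima at the two ends of the path at B3LYP-D3(BJ)/def2-TZVP//B3LYP-D3(BJ)/def2-SVP in the gas phase. For the climb itself, with the saddle point and the minima on both sides kept as optimised at B3LYP-D3(BJ)/def2-SVP, the barrier in electronic energy above the complex of the two partners in the gas phase comes to 12.5 kcal/mol at B3LYP-D3(BJ)/def2-SVP, 13.5 kcal/mol at M06-2X/6-31G(d), 16.3 kcal/mol at ωB97X-D/6-311+G(d,p), 17.4 kcal/mol at ωB97X-D/def2-TZVP and 14.8 kcal/mol at B3LYP-D3(BJ)/def2-TZVP. The blind forecast of 16.0 kcal/mol for the barrier in electronic energy above the complex of the two partners at B3LYP-D3(BJ)/def2-TZVP//B3LYP-D3(BJ)/def2-SVP in the gas phase came out 1.2 kcal/mol too high, which counts as a hit. With the geometries unchanged, a better level, ωB97M-V/def2-TZVP, gives this step a reaction energy of -32.3 kcal/mol.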